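Question: which bonds change in the step `CC(C)Cc1cn[c:7]([N:2]=[N+:9]=[N-:5])[n:8]c1>>CC(C)Cc1cn[c:7]2[n:2][n:9][n:5][n:8]2c1`, and what barrier does it have in two kinds of calculation? As drawn, from left to right, this step is an azide-tetrazole ring closure. The reactant is a pyrimidine with two groups on its six-membered ring. C7, the ring carbon between N8 and the other ring nitrogen, bears the azide group through N2. The chain runs from N2 through N9 to N5, with a formal positive charge on N9 and a formal negative charge on N5. N8 is a ring nitrogen with two ring neighbours and no substituent. The isobutyl group stands on the ring carbon opposite C7. The step forms one new bond, N8-N5, between the end of the azide chain and the ring nitrogen next to C7. C7-N2 gains double-bond character. The product has a new five-membered ring of one carbon and four nitrogens, fused to the six-membered ring. N5 now stands between N9 and N8, N8 bears three ring bonds, and both formal charges are gone. On geometries from B3LYP-D3(BJ)/def2-SVP throughout: electronic energies in the gas phase, with barriers from the reactant at its lowest located minimum. Between M06-2X/def2-TZVP and ωB97M-V/def2-TZVP this step's barrier moves by -3.6 kcal/mol: from 27.3 kcal/mol to 23.7 kcal/mol. The moves of 430 steps computed alike in its class have the median -3.4 kcal/mol; eight of ten are found in the span from -3.6 kcal/mol to -2.9 kcal/mol: this step lies at the lower edge of that span. Take what M06-2X/def2-TZVP gives for the barrier of a next step computed alike, add the class's median, and the result estimates the ωB97M-V/def2-TZVP barrier within an allowance of 0.5 kcal/mol: eight of ten or more of the steps counted came within the allowance. 3.6 kcal/mol is this step's miss with nothing added, 0.2 kcal/mol its miss with the median added (27.3 kcal/mol gives 23.9 kcal/mol, against 23.7 kcal/mol at ωB97M-V/def2-TZVP); the second is within the allowance. This step is one of the 430 steps counted.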